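The forecaster saw `C[C@@H:9]1C(=O)[NH:5][CH:1]=[CH:7]1>>C[C:9]1=[CH:7][CH:1]=[N:5]C1=O.[H][H]` and thought at once of the two hydrogens leaving the ring in a single move. Before following that thought, it helps to read the drawing. The ring as drawn has five atoms. H5 sits on N5, H9 sits on C9, and C9 also carries the methyl group. The double bond of the starting material joins C1 and C7, between the two atoms that hold the leaving hydrogens. H9-H5 forms, while C9-H9 and N5-H5 break. C9-C7 rises to a double bond, C1-N5 rises to a double bond, and C7-C1 drops to a single bond.

The forecaster judged this an allowed thermal process with one transition state. It reasoned that the new ring would gain no special stabilisation. The forecaster argued that losing two strong sigma bonds for one hydrogen molecule and one extra pi bond would make the step uphill. It thought the methyl group would give only slight help. The forecaster assumed that the amide nitrogen would hold H5 firmly. It concluded that a demanding concerted extrusion and an uphill reaction energy would both push the barrier up. An uphill step should also have its transition state toward the product side. The forecaster pictured C9-H9 as strongly stretched and H9-H5 as already close to its final length. It concluded that the transition state would be late.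

Now to the calculation. Unless something else is named, an energy here is an electronic energy at B3LYP-D3(BJ)/def2-SVP in the gas phase, and a barrier is counted from the minimum at the reactant end of the path. The balance of the step comes to hand with a reaction energy in electronic energy between the minima at the two ends of the path at B3LYP-D3(BJ)/def2-SVP in the gas phase that comes to 46.1 kcal/mol. For the climb itself, one functional on the same geometries gives a barrier of 88.4 kcal/mol in electronic energy above the minimum at the reactant end of the path at M06-2X/def2-TZVP//B3LYP-D3(BJ)/def2-SVP in the gas phase. A second functional gives a barrier of 86.6 kcal/mol in electronic energy above the minimum at the reactant end of the path at ωB97M-V/def2-TZVP//B3LYP-D3(BJ)/def2-SVP in the gas phase. The geometry level itself gives a barrier of 84.7 kcal/mol in electronic energy above the minimum at the reactant end of the path at B3LYP-D3(BJ)/def2-SVP in the gas phase. The blind forecast of 57.0 kcal/mol for the barrier in electronic energy above the minimum at the reactant end of the path at B3LYP-D3(BJ)/def2-SVP in the gas phase came out 27.7 kcal/mol too low.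

The saddle point is a true one, with a single imaginary frequency of 1706i cm-1. At the carbon end, the starting material has C9-H9 at 1.11 Å at the reactant end of the path, and the saddle point has C9-H9 at 1.57 Å at the transition state. The forecast of 1.50 Å for C9-H9 came out 0.07 Å too short, which counts as a hit. For the new bond, the finished hydrogen molecule has H9-H5 at 0.76 Å at the product end of the path, and the saddle point has H9-H5 at 1.04 Å at the transition state. The forecast of 0.92 Å for H9-H5 came out 0.12 Å too short. At the nitrogen end, the path opens with N5-H5 at 1.01 Å at the reactant end of the path and arrives at N5-H5 at 1.43 Å at the transition state.

How far has the electron reorganisation come at that point? The bond orders are of Wiberg's kind, in the IAO basis and the charges are IAO charges. Around the three hydrogen contacts, the calculation has C9-H9 with a bond order of 0.40 at the transition state, N5-H5 with a bond order of 0.41 and H9-H5 with a bond order of 0.41. Around the ring, the optimised structure has C9-C7 with a bond order of 1.36, C7-C1 with a bond order of 1.45 and C1-N5 with a bond order of 1.39. Along the path the bonds change in one stage, and along the path C9-H9 and N5-H5 change together. The two breaking bonds can be put side by side: C9-H9 has made 56% of its change in bond order at the transition state, and N5-H5 has made 54% of its change in bond order. For the new bond, H9-H5 has made 41% of its change in bond order. The three forming and breaking bonds have made 50% of their change in bond order on average. The blind forecast that the transition state would be late does not hold: the saddle point is central.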